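The forecaster had the drawing of the molecule, the bonds that change and the question to answer; it had no number from the calculation. It could see no length, no bond order and no energy. The reaction as drawn is `Fc1ccc([C:9]2(c3ccc(F)cc3)[N:7]=[N:6][CH2:3][S:4]2)cc1>>Fc1ccc([C-:9](c2ccc(F)cc2)[S+:4]=[CH2:3])cc1.[N:7]#[N:6]`. As drawn, from left to right, this step is a loss of dinitrogen from a 2,5-dihydro-1,3,4-thiadiazole to a reactive thiocarbonyl ylide, which goes on to a thiirane in the Barton-Kellogg olefination.

On the left side stands a ring of five atoms. It holds C9, N7, N6, C3 and S4, in that order around the ring. C9 carries two fluorophenyl rings, each with its fluorine at the para position. C3 is a bare methylene between N6 and S4. On the right side, N6 and N7 have left as dinitrogen, while C9, S4 and C3 stay joined in one chain, with a plus charge on S4 and a minus charge on C9. The bonds that break are C3-N6 and N7-C9.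

From this drawing the forecaster reasoned that negative charge would build on C9 as N7-C9 stretched. It expected the two fluorophenyl rings to spread that charge. It expected no such help at the bare methylene C3. The forecaster concluded that N7-C9 should be the more stretched bond at the transition state, with C3-N6 still inside bonding distance. The forecaster reasoned that the help at C9 should lower the barrier. It judged that both bonds should have moved away from their starting lengths with neither severed. It expected the nitrogen-nitrogen bond to be partway to a triple bond. The forecaster concluded that the transition state should be central.

Now to the calculated structures, starting at the methylene end of the ring. The optimised ring starts from C3-N6 measuring 1.47 Å at the reactant end of the path. The saddle point has C3-N6 measuring 1.88 Å at the transition state, and the forecast of 2.02 Å for C3-N6 came out 0.14 Å too long, which counts as a hit.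

The diaryl end of the ring comes next. The same optimised ring has N7-C9 measuring 1.51 Å at the reactant end of the path. The calculated saddle point carries N7-C9 measuring 2.18 Å at the transition state. The forecast of 2.32 Å for N7-C9 came out 0.14 Å too long, which counts as a hit.

The next question is how far each bond has come. Bond orders are Wiberg bond orders in the IAO basis and charges are IAO charges, at B3LYP-D3(BJ)/def2-SVP. The two breaking bonds sit at a C3-N6 bond order of 0.54 at the transition state and an N7-C9 bond order of 0.37. Around them the structure has a C3-S4 bond order of 1.18, an N6-N7 bond order of 2.46 and a C9-S4 bond order of 1.14. C3-N6 stands at 47% of its change in bond order, and N7-C9 stands at 62% of its change in bond order. On average the two breaking bonds stand at 55% of their change in bond order, with a synchronicity of 0.86 at the transition state.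

That leaves the look of the transition state. The blind forecast that the transition state would be central holds: the saddle point is central. Along the path the bonds change in one stage.

Now the energy. Barriers are counted from the minimum at the reactant end of the path; unless something else is named they are given in electronic energy, in the gas phase, at ωB97M-V/def2-TZVP//B3LYP-D3(BJ)/def2-SVP. The step as a whole comes to a reaction energy of -1.4 kcal/mol in electronic energy between the minima at the two ends of the path at ωB97M-V/def2-TZVP//B3LYP-D3(BJ)/def2-SVP in the gas phase. For the climb to the saddle point, the calculation gives a 25.0 kcal/mol barrier in electronic energy above the minimum at the reactant end of the path at ωB97M-V/def2-TZVP//B3LYP-D3(BJ)/def2-SVP in the gas phase. The blind forecast of 22.0 kcal/mol for the barrier in electronic energy above the minimum at the reactant end of the path at ωB97M-V/def2-TZVP//B3LYP-D3(BJ)/def2-SVP in the gas phase came out 3.0 kcal/mol too low.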